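The bonds to be made and broken are read from the labelled structures of the reaction `Brc1ccc(/[CH:6]=[CH:2]\[CH2:8][SiH3:7])cc1>>Brc1ccc([C@H:6]([SiH3:7])[CH:2]=[CH2:8])cc1`. The step drawn here, read from left to right, is a 1,3-silyl shift of an allylsilane. The two sides are isomers: each holds nine carbons, one silicon and one bromine. The reactant consists of a chain of three carbons, C6, C2 and C8, attached through C6 to a benzene ring that carries bromine para to the point of attachment. C6 holds one hydrogen besides that ring. C2 stands between C6 and C8 and also holds one hydrogen. C8 is a methylene carbon that carries the silyl group, whose silicon, Si7, bears three hydrogens. The double bond of the reactant lies between C6 and C2 and is drawn cis: the aryl ring on C6 and C8 on C2 stand on the same side of it. No stereocentre is drawn in the reactant. One bond forms and one breaks: Si7-C6 is the new bond, and Si7-C8 is lost. Two further bonds change their order: C8-C2 rises to a double bond, and C2-C6 drops to a single bond. The silyl group keeps its three hydrogens, the bromine stays on the benzene ring, and each hydrogen of the chain stays on its carbon. New in the product are a terminal double bond with C8 as its methylene end and a stereocentre at C6, drawn with one defined configuration, where Si7, the aryl ring, C2 and one hydrogen now meet. Both barriers count from the reactant at its lowest located minimum, at B3LYP-D3(BJ)/def2-SVP in the gas phase, with geometries and harmonic frequencies of that level; in this class one molecule passes through the saddle point. Vibrations keep half a quantum each even at absolute zero: the zero-point energy; its change on the way to the saddle point goes into the barrier. A correction of -1.1 kcal/mol leads from 48.3 kcal/mol in electronic energy to 47.2 kcal/mol with zero-point energy. Over 145 counted reactions of the class: a median of -1.1 kcal/mol, -1.3 kcal/mol to -0.9 kcal/mol for four in five. For a further reaction of the class: its electronic barrier less 1.1 kcal/mol, margin 0.2 kcal/mol: enough in at least four of five counted reactions. 48.3 kcal/mol less 1.1 kcal/mol leaves 47.2 kcal/mol; computed: 47.2 kcal/mol; the gap, 0.0 kcal/mol, lies inside the margin.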